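`C[Si](C)(C)C[CH2:1][CH2:8][O:9][C:5](C)=[O:4]>>C[C:5]([OH:4])=[O:9].C[Si](C)(C)C[CH:1]=[CH2:8]`

`C[C:5](=[O:4])[O:9][CH2:8][CH2:1]c1ncco1>>C[C:5]([OH:4])=[O:9].c1coc([CH:1]=[CH2:8])n1`

Taken from left to right as drawn, the one reaction is an ester pyrolysis (syn elimination of an acid from a carboxylic or carbonic ester) and so is the other.

The (trimethylsilyl)methyl member and the oxazol-2-yl member share the same reacting core. On the left-hand side stands one acetate ester, with O9 as the single-bonded oxygen on C8 and O4 as the carbonyl oxygen on C5; C8 is joined to C1, which carries H1. On the right-hand side of each reaction stand two molecules: acetic acid and an alkene. The right-hand side has one bond that is absent on the left, H1-O4, and two bonds of the left are gone, H1-C1 and C8-O9. C1-C8 rises to a double bond, the one in the alkene. O9-C5 rises to a double bond and C5-O4 drops to a single bond, and O4 carries the former H1 in the acid. The one changed group sits on C1, an atom whose bonds change, on both sides of each reaction. In the (trimethylsilyl)methyl member it is a methylene carrying a silicon atom with three methyl groups. In the oxazol-2-yl member it is a ring of five atoms, bonded to C1 through the carbon between the ring's oxygen and nitrogen.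

Two reaction energies within 1.0 kcal/mol of each other are too close to call; otherwise the more negative one is named as the lower; the reaction energies compared come from the single level B3LYP-D3(BJ)/def2-SVP, for the gas phase; the same structures, optimised at B3LYP-D3(BJ)/def2-SVP, are used for both kinds of energy, and the harmonic frequencies come from that level; for both members the reaction energy is taken between the separate, relaxed molecules of the two sides, right-hand side less left-hand side; in the zero-point-corrected energy each molecule's electronic energy is raised by the zero-point energy of its harmonic vibrations. The reaction energies in electronic energy are 18.9 kcal/mol (the (trimethylsilyl)methyl member) and 17.4 kcal/mol (the oxazol-2-yl member): a difference of 1.5 kcal/mol, and the oxazol-2-yl member lies lower. In the zero-point-corrected energy the (trimethylsilyl)methyl member shows a reaction energy of 15.4 kcal/mol, the oxazol-2-yl member one of 14.4 kcal/mol; the two differ by 1.0 kcal/mol: too close to call. On paper, the oxazol-2-yl member's reaction forwards and the (trimethylsilyl)methyl member's backwards add up to an exchange, whose energy is the oxazol-2-yl member's reaction energy less the (trimethylsilyl)methyl member's. From electronic energy to the zero-point-corrected energy, -3.5 kcal/mol is the shift of the (trimethylsilyl)methyl member's reaction energy and -3.0 kcal/mol that of the oxazol-2-yl member's; that takes the difference from -1.5 kcal/mol to -1.0 kcal/mol: a change of 0.5 kcal/mol. For 156 pairs from 168 reactions of the class, one reaction energy shifts by 3.0 kcal/mol and a pair's difference by 0.2 kcal/mol (median sizes); in eight pairs out of ten the difference changes by 0.4 kcal/mol at most; ranking is possible in electronic energy for 87 pairs: in the zero-point-corrected energy the ranking comes out the same in 84, opposite in none, too close to call in 3; that count includes this pair. For one more pair from the class, the difference in electronic energy is kept as the estimate in the zero-point-corrected energy, with 0.4 kcal/mol either way covering eight cases out of ten; of the 87 ranked pairs the ranking survives in 84; the 0.2 kcal/mol of a difference compares with 3.0 kcal/mol for a reaction energy on its own: at least double; the 0.4 kcal/mol reflects how the differences scatter, not how accurate the harmonic treatment is. This pair: a change of 0.5 kcal/mol in the difference, outside the 0.4 kcal/mol that covers eight pairs in ten; the ranking that can be given in electronic energy, with the oxazol-2-yl member lower, is too close to call in the zero-point-corrected energy.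

How often such an estimate holds was counted on some computed cases of the class; for further cases it may hold less often.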